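`CO[C:8](=[O:3])[N-:6][N+:5]#[C:4]c1ccc(C(C)=O)cc1`

C4-O3, C8-O3, C4-N5 and N6-C8 stand among the bonds to be made or recast in `CO[C:8](=[O:3])[N-:6][N+:5]#[C:4]c1ccc(C(C)=O)cc1>>CO[c:8]1[o:3][c:4](-c2ccc(C(C)=O)cc2)[n:5][n:6]1`. As drawn, from left to right, this step is a ring closure of an N-acyl nitrile imine to a 1,3,4-oxadiazole. The ring closes through the carbonyl oxygen of the alkoxycarbonyl group on nitrogen, not through that group's alkoxy oxygen.

The left side is one molecule, neutral overall, with two formal charges: N6 carries the negative charge and N5 the positive one. N5 is joined to C4 by a triple bond, and C4 carries a phenyl ring with an acetyl group at the para position. N6 is bonded to C8, the carbon of the methoxycarbonyl group, and C8 has O3 as its carbonyl oxygen and the methoxy oxygen as its third partner. The atoms O3, C8, N6, N5 and C4 form an open chain with O3 and C4 at its two ends.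

The right side is again one molecule, with a five-membered ring and no formal charge. The ring atoms are C4, O3, C8, N6 and N5. C4-O3 is the new bond that links the two ends of the chain. No pair of atoms bonded on the left stands unbonded on the right. C8-O3 drops to a single bond. N6-C8 rises to a double bond. C4-N5, a triple bond on the left, drops to a double bond in the ring. C4 is bonded to two atoms on the left and to three on the right, and O3 is bonded to one atom on the left and to two on the right. O3 stands in the ring between C4, with its acetylphenyl group, and C8, with its methoxy group.

The geometries come from B3LYP-D3(BJ)/def2-SVP and stay the same at both levels; the energies are electronic, in the gas phase; a reaction energy is the difference between the reactant and the product, each at its lowest located minimum. For this step the calculation gives a reaction energy of -21.3 kcal/mol at B3LYP/def2-SVP and of -22.3 kcal/mol at B3LYP-D3(BJ)/def2-SVP; that is a shift of -1.0 kcal/mol. Over 134 counted steps of this class, the median shift is -0.9 kcal/mol and eight of ten fall between -1.0 kcal/mol and -0.5 kcal/mol; this step, one of those counted, lies at the lower end of that span. As to a further step of the class, the reaction energy at B3LYP-D3(BJ)/def2-SVP is estimated as the one at B3LYP/def2-SVP less 0.9 kcal/mol, allowing 0.4 kcal/mol, as far as that span reaches from the median; what the margin covers is the shift's spread among the counted steps, not the error of either level. For this step the rule yields -21.3 kcal/mol less 0.9 kcal/mol, that is -22.2 kcal/mol; the calculation at B3LYP-D3(BJ)/def2-SVP has -22.3 kcal/mol, a gap of 0.1 kcal/mol, inside the margin. With the geometries unchanged, a better level, ωB97M-V/def2-TZVP, gives this step a reaction energy of -31.2 kcal/mol.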